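`C[C:8]#[N+:7][S-:3].C[CH:2]=[O:9]>>C[C:8]1=[N:7][S:3][C@H:2](C)[O:9]1`

`[CH:8]#[N+:7][S-:3].C[CH:2]=[O:9]>>C[C@@H:2]1[S:3][N:7]=[CH:8][O:9]1`

As drawn, from left to right, either reaction is a 1,3-dipolar cycloaddition of a nitrile sulfide to a carbonyl group.

The single change between the two structures is the group on C8: the methyl member carries a methyl group there, and the hydrogen member carries a hydrogen atom. C8 is an atom that gains a bond, so the changed group sits directly on a reacting atom. In each member the nitrile sulfide is a chain of C8, N7 and S3, with a triple bond C8-N7, a positive formal charge on N7 and a negative one on S3. The partner in both reactions is acetaldehyde, whose carbonyl carbon C2 is double-bonded to O9 and bears a methyl group. Two bonds form, C8-O9 and S3-C2, and no bond breaks as drawn. O9-C2 drops to a single bond, and C8-N7 is drawn as a double bond in the product. Each product is a five-membered ring holding oxygen, sulfur and nitrogen.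

One set of geometries, from B3LYP-D3(BJ)/def2-SVP, serves both levels; no lower barrier is named where the two lie within 1.0 kcal/mol; the two barriers have one kind of zero: the separated molecules; all barriers here are electronic energies in the gas phase.

At M06-2X/def2-TZVP the barrier is 5.5 kcal/mol for the methyl member and 7.5 kcal/mol for the hydrogen member: the methyl member has the lower one, by 2.0 kcal/mol.

The methyl member's barrier stands at 3.7 kcal/mol and the hydrogen member's at 6.2 kcal/mol at ωB97M-V/def2-TZVP: the two lie 2.5 kcal/mol apart, and the methyl member has the lower barrier.

The methyl member's barrier moves by -1.8 kcal/mol from M06-2X/def2-TZVP to ωB97M-V/def2-TZVP, the hydrogen member's by -1.3 kcal/mol; the gap, the hydrogen member's barrier less the methyl member's, goes from +2.0 kcal/mol to +2.5 kcal/mol: a move of 0.5 kcal/mol.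

Over 31 counted pairs, made of 31 reactions of this class, by size, the median move is 1.9 kcal/mol for a barrier and 0.4 kcal/mol for a gap, and eight gaps of ten move by 0.6 kcal/mol or less; of the 25 pairs whose gap is called at M06-2X/def2-TZVP, the order is kept at ωB97M-V/def2-TZVP by 25, turned round by none and too close to call for none; this pair is one of those counted.

Where a further pair of the class comes in, the gap at ωB97M-V/def2-TZVP is usually found within 0.6 kcal/mol of the gap at M06-2X/def2-TZVP; against a gap's 0.4 kcal/mol, a barrier's own median move is 1.9 kcal/mol: twice as much or more; the 0.6 kcal/mol comes from the spread of the gaps' moves and holds nothing of the error of either level.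

The gap of this pair moves by 0.5 kcal/mol, which lies within the 0.6 kcal/mol of eight in ten; the pair's order holds: the methyl member has the lower barrier at M06-2X/def2-TZVP and at ωB97M-V/def2-TZVP.

How often such an estimate holds was counted on some computed cases of the class; for further cases it may hold less often.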